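The question is which bonds change in the step `CC(C)[C:8]1=[CH:9][C:7](=O)[C@@H:1]1C#N>>CC(C)/[C:8]([CH:9]=[C:7]=O)=[CH:1]/C#N`, what barrier it has in two kinds of calculation, and what is to be allowed for on a next step of its class.

C7-C1 has to break, and three other bonds change their order: C7-C9 and C8-C1 each rise to a double bond, and C9-C8 drops to a single bond. The step drawn here, read from left to right, is an electrocyclic ring opening of a cyclobutenone to a vinylketene.

The reactant is a four-membered carbocycle whose ring runs C1, C7, C9, C8 and back to C1. C7 is the carbonyl carbon: it is bonded to C1 and C9 and carries the exocyclic oxygen. C9 bears one hydrogen and is doubly bonded to C8, and C8 carries the isopropyl group. C1 is the saturated ring carbon: it bears one hydrogen and the cyano group, is bonded to C7 and C8, and is a stereocentre as drawn. The bond that breaks therefore joins the carbonyl carbon to the carbon with the cyano group. The ring double bond C9-C8 lies opposite it, and C7-C9 and C8-C1 are the two ring bonds that flank it.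

The product is an open chain with two new double bonds. C7 now bears only C9 and the oxygen, with a double bond to each, which makes up the ketene unit. C1 now bears its hydrogen and the cyano group and is doubly bonded to C8, which still carries the isopropyl group. The single bond C9-C8 links the ketene unit to this new alkene.

Electronic energies in the gas phase, barriers from the minimum at the reactant end of the path; both levels on geometries from B3LYP-D3(BJ)/def2-SVP. This step's barrier is 22.3 kcal/mol at B3LYP-D3(BJ)/def2-SVP and 25.4 kcal/mol at ωB97M-V/def2-TZVP: it moves by +3.1 kcal/mol. The class's own record, 95 steps computed alike: a median move of +4.1 kcal/mol, eight of ten from +2.9 kcal/mol to +5.1 kcal/mol: this step lies inside that span. The barrier at B3LYP-D3(BJ)/def2-SVP with the class's median added came within 1.2 kcal/mol of the barrier at ωB97M-V/def2-TZVP in eight of ten or more of these steps: allow for as much on a next step of the class. For this step the sum is 26.4 kcal/mol and the barrier at ωB97M-V/def2-TZVP 25.4 kcal/mol: 1.0 kcal/mol apart, within the allowance; taken as it is, the barrier at B3LYP-D3(BJ)/def2-SVP misses that at ωB97M-V/def2-TZVP by 3.1 kcal/mol; this step is itself among the 95 steps counted.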